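Question: for the step `C[C@@H:8]1[C:9](=[O:3])[CH2:7][CH:5]=[C:2]1c1ccccc1F>>C/[CH:8]=[C:2](/c1ccccc1F)[CH:5]=[CH2:7].[C-:9]#[O+:3]`, how high is the barrier, how long are the two breaking bonds at the transition state, and where on the path does that transition state stand?

The forecaster reasoned from the structures, the list of changing bonds, the level and the medium alone. No calculated number lay before it.

As drawn, from left to right, this step is a cheletropic loss of carbon monoxide from a cyclic ketone to a diene.

The ring of the reactant has five atoms: C8, C9, C7, C5 and C2. C9 is the carbonyl carbon, bonded to O3 and flanked by C8 and C7. C8 bears a methyl group and C7 is a methylene. C2 bears the fluorophenyl group and is double-bonded to C5. C8-C9 and C7-C9 break, and C9 departs with O3 as carbon monoxide. C9-O3 rises to a triple bond, C8-C2 and C5-C7 rise to double bonds, and C2-C5 drops to a single bond, which leaves an open chain of the four carbons C8, C2, C5 and C7.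

The forecaster judged the two breaking bonds to be unequal. The forecaster reasoned that partial radical or carbanion-like character would be better stabilised at the more substituted end, C8, a premise that is right for a radical but mistaken for a carbanion, which alkyl groups generally destabilise. It expected C8-C9 to be the more stretched of the pair at the transition state, with C7-C9 the shorter. The forecaster expected the fluorophenyl group on C2 to lower the barrier somewhat relative to an unsubstituted parent, and it expected the methyl on C8 to help a little as well. The forecaster reasoned that an unsubstituted parent would need quite high temperatures, and it guessed its figure for the barrier from these considerations. The forecaster reasoned that the step would be only modestly uphill and that both breaking bonds would be stretched beyond normal single-bond lengths. The forecaster concluded that the transition state would stand central along the path, close to neither the intact ring nor the separated fragments.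

Now the calculation. The path runs in one stage, through a saddle point with a single imaginary frequency of 482i cm-1. The intact ring has C8-C9 at 1.54 Å at the reactant end of the path and C7-C9 at 1.53 Å. The optimised saddle point has C8-C9 at 2.04 Å at the transition state. The forecast of 2.25 Å for C8-C9 was 0.21 Å too long. For the other breaking bond, the same structure has C7-C9 at 2.27 Å. The forecast of 2.10 Å for C7-C9 was 0.17 Å too short. Turning to the motion across the saddle point, C8-C9 makes up 58% of the stretching of the two breaking bonds in the imaginary mode, and C7-C9 makes up 42% of the stretching of the two breaking bonds in the imaginary mode.

The height of the climb is the next question. What follows is electronic energy with zero-point energy at M06-2X/def2-TZVP on geometries from B3LYP-D3(BJ)/def2-SVP in the gas phase wherever nothing else is named, with each barrier counted from the reactant at its lowest located minimum. Comparing the two ends of the step, the calculation finds a 21.7 kcal/mol reaction energy in electronic energy with zero-point energy between the separate, relaxed molecules of the two sides at M06-2X/def2-TZVP//B3LYP-D3(BJ)/def2-SVP in the gas phase. With the saddle point and the minima on both sides kept as optimised at B3LYP-D3(BJ)/def2-SVP, the barrier in electronic energy with zero-point energy above the reactant at its lowest located minimum in the gas phase comes to 54.6 kcal/mol at B3LYP-D3(BJ)/def2-SVP, 50.3 kcal/mol at B3LYP-D3(BJ)/def2-TZVP, 56.9 kcal/mol at M06-2X/6-31G(d), 58.9 kcal/mol at ωB97X-D/def2-TZVP and 54.7 kcal/mol at M06-2X/def2-TZVP. The blind forecast of 43.0 kcal/mol for the barrier in electronic energy with zero-point energy above the reactant at its lowest located minimum at M06-2X/def2-TZVP//B3LYP-D3(BJ)/def2-SVP in the gas phase was 11.7 kcal/mol too low.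

What remains is the place of the saddle point on the path. The charges are IAO charges and the bond orders are of Wiberg's kind, in the IAO basis, at B3LYP-D3(BJ)/def2-SVP. The two breaking bonds stand at a C8-C9 bond order of 0.44 at the transition state and a C7-C9 bond order of 0.33. The chain of four carbons shows a C8-C2 bond order of 1.31, a C5-C7 bond order of 1.48 and a C2-C5 bond order of 1.37, and the departing carbonyl group has a C9-O3 bond order of 2.25. The carbonyl carbon carries 0.39 e on C9 at the reactant end of the path, set beside 0.20 e on C9 at the transition state. In terms of progress, C8-C9 has covered 54% of the way to its product bond order, and C7-C9 has covered 66% of the way to its product bond order. On average the two breaking bonds stand at 60% of their change in bond order, with a synchronicity of 0.90 at the transition state. For the place of the transition state along the path, the blind forecast that the transition state would be central does not hold: the transition state is late.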